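`FC(F)(F)[C:10]([CH:5]=[C:1]=[O:6])=[O:7].FC(F)(F)[C:9]#[CH:3]`

You asked: when the group on C9 of the alkyne is swapped, what happens to the barrier of this ring closure, and what else changes along with it?

Let us start with the drawing, taking the trifluoromethyl member as our example: `FC(F)(F)[C:10]([CH:5]=[C:1]=[O:6])=[O:7].FC(F)(F)[C:9]#[CH:3]>>FC(F)(F)[c:10]1[cH:5][c:1](=[O:6])[c:9](C(F)(F)F)[cH:3][o:7]1`. The ketene is `FC(F)(F)[C:10]([CH:5]=[C:1]=[O:6])=[O:7]`. Read along its chain: C1 carries O6 and is joined to C5, C5 carries one hydrogen and is joined to C10, and C10 bears O7 and a trifluoromethyl group. The alkyne is `FC(F)(F)[C:9]#[CH:3]`, where C3 carries a hydrogen and C9 carries the group we are changing. That group sits directly on a reacting atom. The ketene's own trifluoromethyl group sits on C10, next to O7.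

Two bonds form, O7-C3 and C1-C9. O7-C10 drops to a single bond, C10-C5 rises to a double bond, C5-C1 drops to a single bond, and C3-C9 drops from a triple to a double bond. The product, `O=c1cc(C(F)(F)F)occ1C(F)(F)F`, holds a six-membered ring with one oxygen in it.

The ketene is the same in all five members. The other alkynes are `[CH:3]#[C:9]C` for the methyl member, `[CH:3]#[C:9][Si](C)(C)C` for the trimethylsilyl member, `[CH:3]#[C:9]c1ccc(F)cc1` for the 4-fluorophenyl member and `[CH:3]#[C:9]Cl` for the chloro member. Sort them by the atom attached to C9: carbon in the trifluoromethyl, methyl and 4-fluorophenyl members, silicon in the trimethylsilyl member, chlorine in the chloro member.

What would one expect from these drawings alone? The forecaster reasoned that the ketene was strongly electron-poor, with C1 as the electrophilic center attacked by C9. It reasoned that the barrier would fall as the alkyne became more electron-rich and better able to carry positive charge. The forecaster expected the conjugated 4-fluorophenyl ring to give the lowest barrier, in the mistaken belief that it would delocalize the developing charge; attack by C9 would put that charge on C3, and a ring on C9 is not placed to delocalize it. The trimethylsilyl group would come second, donating through its carbon-silicon bonds. The methyl group would come third. The forecaster thought that the chloro group would withdraw inductively and would come fourth. The trifluoromethyl group would have the highest barrier, since it should deactivate the alkyne toward an already electron-poor ketene.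

Now to the energies: energies are given in electronic energy at ωB97M-V/def2-TZVP//B3LYP-D3(BJ)/def2-SVP in the gas phase, unless something else is named, and a barrier is counted from the separated molecules. Across the members, the calculation finds a range of 7.6 kcal/mol between the lowest and the highest value of the barrier in electronic energy above the separated molecules at ωB97M-V/def2-TZVP//B3LYP-D3(BJ)/def2-SVP in the gas phase in the series. The blind forecast that the barriers would rise in the order the 4-fluorophenyl member, the trimethylsilyl member, the methyl member, the chloro member and the trifluoromethyl member does not hold: in rising order of the barrier in electronic energy above the separated molecules at ωB97M-V/def2-TZVP//B3LYP-D3(BJ)/def2-SVP in the gas phase: the trimethylsilyl member, 17.4 kcal/mol; the trifluoromethyl member, 21.3 kcal/mol; the methyl member, 22.8 kcal/mol, and the 4-fluorophenyl member, 23.7 kcal/mol, about the same; the chloro member, 25.0 kcal/mol.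

Let us look inside the transition states, and one convention comes in here: charges are IAO charges and bond orders are Wiberg bond orders in the IAO basis, at B3LYP-D3(BJ)/def2-SVP. The transition state is early in all five members. For the carbon-carbon bond being made, in rising order of the length of C1-C9 at the transition state: the trimethylsilyl member, 2.04 Å; the methyl member, 2.08 Å; the 4-fluorophenyl member, 2.13 Å; the trifluoromethyl member, 2.18 Å, and the chloro member, 2.19 Å, about the same. For the carbon-oxygen bond being made, in rising order of the length of O7-C3 at the transition state: the 4-fluorophenyl member, 2.10 Å, and the trifluoromethyl member, 2.10 Å, about the same; the chloro member, 2.14 Å; the methyl member, 2.21 Å; the trimethylsilyl member, 2.28 Å. Looking at single members, C1-C9 is further along than O7-C3 at the transition state of the methyl member, and C1-C9 is further along than O7-C3 at the transition state of the trimethylsilyl member.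

Next comes the atom that carries the varied group. The optimised structures have C9 with a charge of -0.18 e at the transition state of the trifluoromethyl member, C9 with a charge of -0.07 e at the transition state of the methyl member and C9 with a charge of -0.35 e at the transition state of the trimethylsilyl member. The remaining pair has C9 with a charge of -0.09 e at the transition state of the 4-fluorophenyl member and C9 with a charge of -0.17 e at the transition state of the chloro member.

Does the charge on C9 go along with the barrier here?

Among the five members, in six of the eight pairs that differ in both, the lower barrier in electronic energy above the separated molecules at ωB97M-V/def2-TZVP//B3LYP-D3(BJ)/def2-SVP in the gas phase goes with the more negative charge on C9 at the transition state, in the other two with the less negative; in one further pair the barrier differs though that charge does not.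

Now the reaction energies. In rising order of the reaction energy in electronic energy between the separate, relaxed molecules of the two sides at ωB97M-V/def2-TZVP//B3LYP-D3(BJ)/def2-SVP in the gas phase: the trifluoromethyl member, -60.0 kcal/mol, and the chloro member, -59.9 kcal/mol, about the same; the methyl member, -56.3 kcal/mol; the 4-fluorophenyl member, -54.8 kcal/mol; the trimethylsilyl member, -52.4 kcal/mol.

Does the reaction energy go along with the barrier here?

Among the five members, in six of the eight pairs that differ in both, the lower barrier in electronic energy above the separated molecules at ωB97M-V/def2-TZVP//B3LYP-D3(BJ)/def2-SVP in the gas phase goes with the higher reaction energy between the separate, relaxed molecules of the two sides, in the other two with the lower; in one further pair the barrier differs though the reaction energy does not.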